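How high is the barrier when an imine and hydrogen peroxide give methane, and what margin belongs on that figure? Look at what is drawn on the reacting atoms in `C[C:2](=N)[CH3:1].O[OH:4]>>[CH4:1].[H]/N=[C:2](/C)[O:4]O`: C2 is the imine carbon, doubly bonded to a nitrogen that bears one hydrogen, and it also holds two methyl groups, one of them C1; O4 is an oxygen of hydrogen peroxide, bearing H4 and singly bonded to the other oxygen, which has a hydrogen of its own. A carbon-hydrogen bond forms, a carbon-oxygen bond forms, a carbon-carbon bond breaks and a hydrogen-oxygen bond breaks: this pattern the step shares with the other members of its class, steps that start from two molecules, all from a public data set, all recomputed at one level. The sorting looks at the changing bonds and at which of them share an atom, at nothing beyond in the molecules; the members hold up to 10 non-hydrogen atoms. Now put labels on those changes. On the imine side, C1-C2 breaks, and this separates one methyl group from the imine carbon. On the peroxide side, O4-H4 breaks. The new bonds are C1-H4 and C2-O4, and each reacting atom has a part in exactly two of the four changes. At the saddle point, C1, H4, O4 and C2 form a ring of four atoms, linked in that sequence. In the products, C1 bears the former H4 in place of C2 and is the carbon of methane, while C2 bears O4 in place of C1, and O4 joins C2 to the other oxygen. Both barriers count from the separated molecules, at B3LYP-D3(BJ)/def2-SVP in the gas phase, with geometries and harmonic frequencies of that level; in this class two molecules meet at the saddle point. Vibrations keep half a quantum each even at absolute zero: the zero-point energy; its change on the way to the saddle point goes into the barrier. In electronic energy the barrier is 66.4 kcal/mol, with zero-point energy 62.7 kcal/mol: this step's correction comes to -3.7 kcal/mol. Over 66 counted steps of the class: a median correction of -3.2 kcal/mol, -4.1 kcal/mol to -1.3 kcal/mol for four in five; this step's correction lies inside that range. The rule to carry over: electronic barrier less 3.2 kcal/mol gives the barrier with zero-point energy, within 1.9 kcal/mol for at least four in five counted steps. Checked on this step itself: 63.2 kcal/mol from the rule, 62.7 kcal/mol from the calculation, a distance of 0.5 kcal/mol, inside the margin. With the geometries unchanged, a better level, ωB97M-V/def2-TZVP, gives this step an electronic barrier of 75.7 kcal/mol.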